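The starting molecule is an open chain with an aldimine at one end, a methylene link, a tertiary carbinol carbon bearing a methyl group, and a secondary carbinol carbon at the other end: `[H]/[N:1]=[CH:2]/C[C:7](C)([OH:8])[CH:4](C)O>>C[CH:4](O)[CH:2](C[C:7](C)=[O:8])[NH2:1]`. The product is a methyl ketone with a primary amine two carbons away. C4-C2 and N1-H8 form; C4-C7 and O8-H8 break.

The Wiberg bond orders (IAO basis, at B3LYP-D3(BJ)/def2-SVP) of the bonds that change, each at the reactant end of the path, at the transition state and at the product end: C4-C2 0.00, 0.22, 0.96; N1-H8 0.10, 0.72, 0.90; C4-C7 0.93, 0.41, 0.00; O8-H8 0.77, 0.17, 0.02; C7-O8 0.97, 1.44, 1.85; C2-N1 1.95, 1.49, 1.03.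

H8 is the hydrogen of the tertiary hydroxyl group, and it passes from O8 to the imine nitrogen within a ring of six reacting atoms at the transition state. In the calculation, among the bonds that form or break the one furthest along at the transition state is O8-H8, which breaks, at 80% of its change in bond order; the one least far along is C4-C2, which forms, at 23%. A synchronicity of 1 would mean that the bonds that form or break (C4-C2, N1-H8, C4-C7 and O8-H8) have all gone through the same share of their change in bond order at the transition state; it is 0.78, and the bonds that only change their order are not counted in it.

In e, and once more in the order reactant end of the path, transition state, product end, the named atoms bear these IAO charges, at B3LYP-D3(BJ)/def2-SVP: C4 0.09, -0.05, 0.09; C7 0.23, 0.31, 0.40; O8 -0.57, -0.55, -0.42; H8 0.33, 0.29, 0.24; N1 -0.41, -0.39, -0.56; C2 0.07, 0.09, 0.01.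

C4 is the secondary carbinol carbon, which carries a methyl group and a hydroxyl group; it leaves the tertiary carbon C7 and becomes attached to the imine carbon C2. On the computed path, C4 is more negative at the transition state than at either end of the path: by 0.14 e than at the reactant end, by 0.14 e than at the product end. Reactant end of the path, transition state, product end: in that order, the sum of the Wiberg orders of the changing bonds that end at one atom: C4 (C4-C2 and C4-C7): 0.93, 0.63, 0.96, the transition state's the lowest of the three. Of every 100 named atoms, in the steps computed for this set as this one was, that have two or more changing bonds and are more negative at the transition state than at either end of the path, the sum of these bonds' orders is lowest at the transition state, by 0.10 or more against both ends, in 95, neither lowest nor highest by that much in 5, and highest in 0; C4 is one of the 95 with the lowest sum at the transition state.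

For this migration of the hydroxyethyl group from C7 to C2, the calculation yields a barrier in electronic energy above the minimum at the reactant end of the path at ωB97M-V/def2-TZVP//B3LYP-D3(BJ)/def2-SVP in the gas phase that comes to 66.7 kcal/mol.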